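In `FC(F)(F)[C:6]([CH:3]=[C:10]=[O:7])=[O:8].C[C:5]#[CH:2]>>C[c:5]1[c:10](=[O:7])[cH:3][c:6](C(F)(F)F)[o:8][cH:2]1` the trifluoromethyl group sits on C6, the carbon that carries O8, and C6 is joined through C3 to the ketene carbon C10 with its oxygen O7. C3 carries a hydrogen and lies between C6 and C10. On the alkyne a methyl group sits on C5, and C2 carries a hydrogen. Two bonds must form, O8-C2 and C10-C5. The drawn product has a six-membered ring. O8 becomes the ring oxygen, bridging C6 and C2, and O7 stays outside the ring as the carbonyl oxygen on C10.

As drawn, from left to right, this step is a [4+2] cycloaddition of an alpha-oxoketene with an alkyne to a 4H-pyran-4-one.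

The forecaster reasoned that the trifluoromethyl group would pull electron density out of the oxygen-carbon chain and make it a better acceptor. The forecaster thought the methyl group would be a weak donor, and it judged that alkynes would be poorer partners than alkenes. It reasoned that ketenes of this kind would still be very reactive. The forecaster argued that two pi bonds would be traded for two sigma bonds. It reasoned that the product would gain stabilisation from its conjugated ring. Starting from an alkyne should add to that gain. The reaction energy should therefore be negative.

How high is the climb? For numbers on this step, what follows is electronic energy at ωB97M-V/def2-TZVP on geometries from B3LYP-D3(BJ)/def2-SVP in the gas phase wherever nothing else is named, with each barrier counted from the separated molecules. The calculation finds a barrier of 22.8 kcal/mol in electronic energy above the separated molecules at ωB97M-V/def2-TZVP//B3LYP-D3(BJ)/def2-SVP in the gas phase. The blind forecast of 22.0 kcal/mol for the barrier in electronic energy above the separated molecules at ωB97M-V/def2-TZVP//B3LYP-D3(BJ)/def2-SVP in the gas phase came out 0.8 kcal/mol too low, which counts as a hit.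

Does the count have a second place to begin? Starting there, the calculation has a barrier of 26.0 kcal/mol in electronic energy above the complex of the two partners at ωB97M-V/def2-TZVP//B3LYP-D3(BJ)/def2-SVP in the gas phase. On the method used for the geometries, counted from the complex of the two partners the barrier in electronic energy at B3LYP-D3(BJ)/def2-SVP in the gas phase is 4.8 kcal/mol higher than counted from the separated molecules. Keep basis-set superposition in mind: with a double-zeta basis, partners that sit close use each other's basis functions, so the complex and the saddle point both come out a few kcal/mol too low relative to the separated molecules.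

What happens to the barrier if the geometries stay as they are and only the method changes? With the saddle point and the minima on both sides kept as optimised at B3LYP-D3(BJ)/def2-SVP, the barrier in electronic energy above the separated molecules in the gas phase comes to 14.6 kcal/mol at B3LYP-D3(BJ)/def2-SVP, 22.3 kcal/mol at M06-2X/6-311+G(d,p), 14.3 kcal/mol at PBE0-D3(BJ)/def2-SVP and 22.8 kcal/mol at ωB97M-V/def2-TZVP. Taking the geometry's own method as the base, going from B3LYP-D3(BJ)/def2-SVP to M06-2X/6-311+G(d,p)//B3LYP-D3(BJ)/def2-SVP, in electronic energy in the gas phase, raises the barrier, counted from the separated molecules, by 7.7 kcal/mol. Next to that, going from B3LYP-D3(BJ)/def2-SVP to PBE0-D3(BJ)/def2-SVP//B3LYP-D3(BJ)/def2-SVP, in electronic energy in the gas phase, moves the barrier, counted from the separated molecules, by 0.3 kcal/mol, which counts as about the same.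

Where does the step lead? The path has a -53.1 kcal/mol reaction energy in electronic energy between the minima at the two ends of the path at ωB97M-V/def2-TZVP//B3LYP-D3(BJ)/def2-SVP in the gas phase. The geometry's own method has a -57.8 kcal/mol reaction energy in electronic energy between the minima at the two ends of the path at B3LYP-D3(BJ)/def2-SVP in the gas phase. The step shows a -56.3 kcal/mol reaction energy in electronic energy between the separate, relaxed molecules of the two sides at ωB97M-V/def2-TZVP//B3LYP-D3(BJ)/def2-SVP in the gas phase. The blind forecast of -52.0 kcal/mol for the reaction energy in electronic energy between the separate, relaxed molecules of the two sides at ωB97M-V/def2-TZVP//B3LYP-D3(BJ)/def2-SVP in the gas phase came out 4.3 kcal/mol too high.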